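`CC/[CH:7]=[CH:9]/[C+](C(C)(C)C)[CH:5]=[CH2:2]`

One bond has to be made and two double bonds have to lose their second bond, all among C2, C5, C7 and C9 of the labelled reaction `CC/[CH:7]=[CH:9]/[C+](C(C)(C)C)[CH:5]=[CH2:2]>>CC[C@H:7]1[CH2:2][CH+:5]C(C(C)(C)C)=[CH:9]1`. As drawn, from left to right, this step is a 4 pi electrocyclic ring closure of a pentadienyl cation. C2-C7 forms and joins the two ends of the five-carbon chain. C2-C5 drops to a single bond, and C9-C7 drops to a single bond. Reactant and product are isomers, so no atom enters or leaves. The reactant is an open-chain cation. Its formal positive charge stands on an unlabelled carbon at the middle of the chain, which carries a tert-butyl group and is bonded to both C5 and C9. On one side of that carbon lies a vinyl group: C5 bears one hydrogen, and C2 is a methylene end with two hydrogens. On the other side, C9 bears one hydrogen and is joined by a double bond, drawn trans, to C7, which bears one hydrogen and an ethyl group. The two reacting ends therefore differ as drawn: C2 carries hydrogens alone, and C7 carries the ethyl group. The tert-butyl group stands on neither reacting end. The product holds a new five-membered carbon ring, made up of C2, C5, C7, C9 and the carbon with the tert-butyl group. C7 is now a stereocentre bearing the ethyl group and one hydrogen, C2 is a ring methylene, C5 bears one hydrogen and the formal positive charge, and the ring double bond links C9 to the carbon with the tert-butyl group. On geometries from B3LYP-D3(BJ)/def2-SVP throughout: electronic energies in the gas phase, with barriers from the reactant at its lowest located minimum. 10.0 kcal/mol at B3LYP/def2-SVP, 9.6 kcal/mol at B3LYP-D3(BJ)/def2-SVP: this step's barrier moves by -0.4 kcal/mol between the two. Its class, 188 steps computed alike, has a median of -1.3 kcal/mol for that change, with eight of ten from -2.4 kcal/mol to -0.2 kcal/mol: this step lies inside that span. A next step of this class computed alike: its barrier at B3LYP/def2-SVP plus the class's median, give or take 1.1 kcal/mol, is what to expect at B3LYP-D3(BJ)/def2-SVP: it held in eight of ten or more of these steps. For this step too the sum came within the allowance: 8.7 kcal/mol, 0.9 kcal/mol from its barrier at B3LYP-D3(BJ)/def2-SVP; without the median added the miss is 0.4 kcal/mol; this step is itself among the 188 steps counted.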